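I start with what sits where in `C[N+:2](=[CH2:5])[C-:8](C(F)(F)F)[C:9](C(F)(F)F)=[O:4]>>C[N:2]1[CH2:5][O:4][C:9](C(F)(F)F)=[C:8]1C(F)(F)F`. N2 carries a methyl group and the plus charge, and it holds the methylene end, C5, by a double bond. C8 carries the minus charge and a trifluoromethyl group. C9 carries the second trifluoromethyl group and the carbonyl oxygen, O4.

The step drawn here, read from left to right, is a ring closure of an acyl azomethine ylide to a 4-oxazoline.

Now the bookkeeping. C5-O4 forms. N2-C5 drops to a single bond. C9-O4 drops to a single bond. C8-C9 rises to a double bond. The product is drawn as a five-membered ring.

That leaves me with open questions. How close are C5 and O4 at the saddle point? How far has their bond come? Which of its two ends changes in charge? Does anything stop on the way?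

I take the distance now. The two atoms stand at a C5-O4 distance of 2.01 Å at the transition state, against a C5-O4 distance of 1.45 Å at the product end of the path.

Next I fix my terms: by bond order is meant the Wiberg bond order in the IAO basis, by charge the IAO charge, at B3LYP-D3(BJ)/def2-SVP. The new bond has a C5-O4 bond order of 0.38 at the transition state. C5-O4 has made 34% of its change in bond order. Its neighbours show a C8-C9 bond order of 1.45, an N2-C5 bond order of 1.44 and a C9-O4 bond order of 1.42.

On to the two ends of the new bond. C5 carries -0.16 e on C5 at the reactant end of the path and -0.01 e on C5 at the transition state. O4 carries -0.45 e on O4 at the reactant end of the path and -0.43 e on O4 at the transition state.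

So where on the path is this point? The saddle point is early. And the stop I asked about? The path runs in two stages through a single transition state, with no minimum between them.

Only now do I ask for heights. Energies are given in free energy (harmonic, 1 M) at ωB97X-D/def2-TZVP//B3LYP-D3(BJ)/def2-SVP in the gas phase and a barrier is counted from the minimum at the reactant end of the path, unless something else is named. The calculation gives a barrier that comes to 3.1 kcal/mol in free energy (harmonic, 1 M) above the minimum at the reactant end of the path at ωB97X-D/def2-TZVP//B3LYP-D3(BJ)/def2-SVP in the gas phase. Where does the step end? It ends with a reaction energy of -13.2 kcal/mol in free energy (harmonic, 1 M) between the minima at the two ends of the path at ωB97X-D/def2-TZVP//B3LYP-D3(BJ)/def2-SVP in the gas phase.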